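The question is how high the barrier of the step starting from `[O:9]=[C:2]1[O:5][C:1](Br)=[C:8](Cl)[C:4]1=[O:10]` is, and what that number depends on. This molecule is a five-membered ring. Bromine sits on C1 and chlorine on C8, with O5 beside C1 and C4 beside C8. C2 lies between O5 and C4 and bears the carbonyl oxygen O9, and C4 bears the carbonyl oxygen O10. The reaction as drawn is `Cl[C:8]1=[C:1](Br)[O:5][C:2](=[O:9])[C:4]1=[O:10]>>[O+:9]#[C-:2].Cl[C:8]([C:1](Br)=[O:5])=[C:4]=[O:10]`. The step drawn here, read from left to right, is a loss of carbon monoxide from a furan-2,3-dione to an alpha-oxoketene. O5-C2 and C2-C4 break, O5-C1 rises to a double bond, C4-C8 rises to a double bond and C8-C1 drops to a single bond. C2 leaves with O9 as `[C-]#[O+]`, and the remaining atoms open to `O=C=C(Cl)C(=O)Br`.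

The forecaster judged that the electron-poor ring and its halogens would lower the cost of opening. The forecaster reasoned that trading the ring's sigma bonds for a strong triple bond and new carbonyl pi systems would leave the step uphill in electronic energy.

To put a number on the climb, barriers are counted from the reactant at its lowest located minimum; unless something else is named they are given in electronic energy, in the gas phase, at ωB97M-V/def2-TZVP//B3LYP-D3(BJ)/def2-SVP. The calculation finds a 22.6 kcal/mol barrier in electronic energy above the reactant at its lowest located minimum at ωB97M-V/def2-TZVP//B3LYP-D3(BJ)/def2-SVP in the gas phase. The blind forecast of 31.0 kcal/mol for the barrier in electronic energy above the reactant at its lowest located minimum at ωB97M-V/def2-TZVP//B3LYP-D3(BJ)/def2-SVP in the gas phase lies 8.4 kcal/mol over the calculated value.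

The starting point of the count comes next. The end of the path serves as a second zero, with a 22.6 kcal/mol barrier in electronic energy above the minimum at the reactant end of the path at ωB97M-V/def2-TZVP//B3LYP-D3(BJ)/def2-SVP in the gas phase.

The level of theory is the next thing to vary. The barrier in electronic energy above the reactant at its lowest located minimum in the gas phase, always with the saddle point and the minima on both sides as optimised at B3LYP-D3(BJ)/def2-SVP, comes to 21.7 kcal/mol at B3LYP-D3(BJ)/def2-SVP, 20.7 kcal/mol at B3LYP-D3(BJ)/6-31G(d), 24.6 kcal/mol at M06-2X/6-31G(d), 23.4 kcal/mol at M06-2X/def2-TZVP and 22.6 kcal/mol at ωB97M-V/def2-TZVP. Set against the geometry's own level, in electronic energy in the gas phase, the change from B3LYP-D3(BJ)/def2-SVP to B3LYP-D3(BJ)/6-31G(d)//B3LYP-D3(BJ)/def2-SVP moves the barrier, counted from the reactant at its lowest located minimum, by 1.0 kcal/mol, which counts as about the same. The other functional comes next: in electronic energy in the gas phase, the change from B3LYP-D3(BJ)/def2-SVP to M06-2X/6-31G(d)//B3LYP-D3(BJ)/def2-SVP raises the barrier, counted from the reactant at its lowest located minimum, by 2.9 kcal/mol. That same functional with its other basis completes the comparison: in electronic energy in the gas phase, the change from B3LYP-D3(BJ)/def2-SVP to M06-2X/def2-TZVP//B3LYP-D3(BJ)/def2-SVP raises the barrier, counted from the reactant at its lowest located minimum, by 1.7 kcal/mol.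

Continuum solvent comes last, with two models for each of two solvents. Going from the gas phase to a conductor-like polarizable continuum model of acetonitrile at B3LYP-D3(BJ)/def2-SVP, in electronic energy, raises the barrier, counted from the reactant at its lowest located minimum, by 1.6 kcal/mol, and going from the gas phase to the SMD (solvation model based on density) continuum model of acetonitrile at B3LYP-D3(BJ)/def2-SVP, in electronic energy, raises the barrier, counted from the reactant at its lowest located minimum, by 2.3 kcal/mol. Going from the gas phase to a conductor-like polarizable continuum model of toluene at B3LYP-D3(BJ)/def2-SVP, in electronic energy, moves the barrier, counted from the reactant at its lowest located minimum, by 0.9 kcal/mol, which counts as about the same, and going from the gas phase to the SMD (solvation model based on density) continuum model of toluene at B3LYP-D3(BJ)/def2-SVP, in electronic energy, raises the barrier, counted from the reactant at its lowest located minimum, by 1.6 kcal/mol.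

The step leads to its products. It has a reaction energy in electronic energy between the minima at the two ends of the path at ωB97M-V/def2-TZVP//B3LYP-D3(BJ)/def2-SVP in the gas phase that comes to 6.5 kcal/mol. The path also has a reaction energy in electronic energy between the minima at the two ends of the path at B3LYP-D3(BJ)/def2-SVP in the gas phase that comes to 10.7 kcal/mol. The two sides have a reaction energy in electronic energy between the separate, relaxed molecules of the two sides at ωB97M-V/def2-TZVP//B3LYP-D3(BJ)/def2-SVP in the gas phase that comes to 6.5 kcal/mol. The blind forecast of 7.0 kcal/mol for the reaction energy in electronic energy between the separate, relaxed molecules of the two sides at ωB97M-V/def2-TZVP//B3LYP-D3(BJ)/def2-SVP in the gas phase lies 0.5 kcal/mol over the calculated value and counts as a hit.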